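Every atom keeps its neighbours across this step, and one drawing serves both ends: `c1(cc2c(c(c(-c3cc(C)cc(C)c3)c(n2)O)O[CH2:6][C@H:1]2[CH2:8][NH:2][CH2:7][CH2:5][CH2:3]2)cc1)Cl`. The moving part is the saturated ring of C1, C8, N2, C7, C5 and C3. N2 carries H2, and C1 carries C6, which leads through an ether oxygen to a chlorinated quinoline ring system bearing a hydroxyl group and a dimethylphenyl ring. The step is a piperidine ring leaving its chair. In the chair, C6 on C1 is equatorial and H2 on N2 is axial. From the chair the ring moves to a boat-like form. Behind energies and structures stands OrbMol v2, a neural network potential.

The forecaster treated the ring as an ordinary saturated amine chair and took the cost of a cyclohexane-like ring passing out of its chair as the baseline, trimmed a little by the nitrogen. The carbon-nitrogen bonds were shorter, but the forecaster reasoned that a nitrogen carrying only a single small hydrogen brought fewer eclipsing contacts, so torsions around N2 were judged cheap and the barrier was placed a little below the carbocyclic value. The passage was pictured as half-chair-like, with much of the ring drawn toward a plane and torsional strain around C3, C5 and C7 doing most of the damage. The large group on C1 was taken to reach far out through C6 and to sit pseudo-equatorial in a twist-boat, adding only a small penalty. H2 was read as axial at the start, slightly less favourable than equatorial in the gas phase, which made the starting minimum something other than the best chair and trimmed the cost again. In the boat-like end form, the forecaster pictured H2 tilting toward the ether oxygen on C6 or the aromatic face, a weak attractive contact. On those grounds the end form was placed slightly below the usual gap between a twist-boat and a chair.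

Now for the numbers. The measure is gas-phase electronic energy, from the starting minimum. The calculation finds a barrier of 10.1 kcal/mol. The barrier comes from a single initial conformer. The forecast of 10.0 kcal/mol for the barrier came out 0.1 kcal/mol too low. Counted from the start, the final form is 5.8 kcal/mol higher. On end minus start the forecaster gave 4.8 kcal/mol, which is 1.0 kcal/mol too low. The potential was built to copy ωB97M-V in def2-TZVPD. From the end form, the ring reverts over a return barrier of 4.3 kcal/mol. Next come the geometry notes, first for the whole ring and then for the atom carrying H2. In the chair the total pucker of the ring is 0.54 Å, at the saddle point 0.55 Å, in the boat-like form 0.72 Å. At the transition state the sum of the three bond angles at N2 comes to 330°; it is about 330° in the chair and about 330° in the boat-like form. The opposite chair lies beyond this step and was not computed.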